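How much of the new ring bond has to be in place at the transition state when this ketene closes?

The step as drawn is `COC[C:7](/[CH:1]=[CH:3]\[CH:8]=[CH:6]\C)=[C:9]=O>>COC[C:7]1=[CH:1][CH:3]=[CH:8][C@H:6](C)[C:9]1=O`. The step drawn here, read from left to right, is a six-electron ring closure of a dienylketene to a cyclohexa-2,4-dienone.

Start with the drawing. C9 is the ketene carbon: it holds the oxygen and is double-bonded to C7. C7 carries the methoxymethyl group and also the four-carbon chain C1, C3, C8, C6, and C6 bears a methyl group. One bond forms, C9-C6. The product `COC[C:7]1=[CH:1][CH:3]=[CH:8][C@H:6](C)[C:9]1=O` has a six-membered ring with a ketone in it. The other bonds of that ring have to change as well. C7-C1 rises to a double bond, and C3-C8 rises to a double bond. C9-C7 drops to a single bond, C1-C3 drops to a single bond, and C8-C6 drops to a single bond.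

That leaves several open questions. Does the path stop at an intermediate? How close do C9 and C6 come at the saddle point, and how far have the other bonds moved by then? Does charge pass between the two closing carbons? How high is the barrier, and where does the step end?

In the calculation, the path runs in one stage, and the saddle point has a single imaginary frequency of 426i cm-1. The optimised structure there has a C9-C6 distance of 2.21 Å at the transition state, set against a C9-C6 distance of 1.53 Å at the product end of the path. By bond order is meant the Wiberg bond order in the IAO basis, by charge the IAO charge. The new bond stands at a bond order of 0.28 for C9-C6 at the transition state, and C9-C6 has made 27% of its change in bond order. The two bonds that end up double stand at a bond order of 1.25 for C7-C1 and a bond order of 1.27 for C3-C8. The three bonds that start double stand at a bond order of 1.43 for C9-C7, a bond order of 1.57 for C1-C3 and a bond order of 1.56 for C8-C6. This is an early transition state.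

Now the charge on the closing carbons. The calculation starts from C9 with a charge of 0.43 e at the reactant end of the path and C6 with a charge of -0.12 e. The same two atoms then show C9 with a charge of 0.37 e at the transition state and C6 with a charge of -0.15 e.

Now the energy. Energies are given in electronic energy at B3LYP-D3(BJ)/def2-SVP in the gas phase, unless something else is named, and a barrier is counted from the minimum at the reactant end of the path. Closing the ring costs a 5.1 kcal/mol barrier in electronic energy above the minimum at the reactant end of the path at B3LYP-D3(BJ)/def2-SVP in the gas phase. The step ends with a reaction energy in electronic energy between the minima at the two ends of the path at B3LYP-D3(BJ)/def2-SVP in the gas phase that comes to -28.9 kcal/mol.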